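Look at the drawn structures and tell me what sits on the reacting atoms. In `[C-:9]#[N+:3][c:4]1cccc(-c2c(F)c(F)c(F)c(F)c2F)c1` you see a benzene ring, and one of its carbons, C4, carries N3. N3 has a formal plus charge and is triple-bonded to C9, which has a formal minus charge and bears nothing further. The pentafluorophenyl group stands meta to C4.

Now look at `[N:3]#[C:9][c:4]1cccc(-c2c(F)c(F)c(F)c(F)c2F)c1`. What has changed? C4 carries C9, and N3 is the terminal atom. So C4-C9 forms and C4-N3 breaks. As drawn, from left to right, this step is a rearrangement of an isocyanide to a nitrile.

The saddle point between these structures and the minima on both sides were optimised at B3LYP-D3(BJ)/def2-SVP in gas phase. Every other level you meet here is a single point on those geometries. Two questions are open. How high is the barrier at each level? And how far does that number differ from level to level? Barriers are counted from the reactant at its lowest located minimum; unless something else is named they are given in electronic energy, in the gas phase, at B3LYP-D3(BJ)/def2-SVP.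

We take the shifts first. Keep the front of the level's name and swap the basis set. In the calculation, set against B3LYP-D3(BJ)/def2-SVP, B3LYP-D3(BJ)/6-31G(d)//B3LYP-D3(BJ)/def2-SVP lowers the barrier, counted from the reactant at its lowest located minimum, by 3.1 kcal/mol, both in electronic energy in the gas phase. Now change the front of the name as well. As a single point, set against B3LYP-D3(BJ)/def2-SVP, M06-2X/6-311+G(d,p)//B3LYP-D3(BJ)/def2-SVP lowers the barrier, counted from the reactant at its lowest located minimum, by 4.7 kcal/mol, both in electronic energy in the gas phase. Change it once again. Here, set against B3LYP-D3(BJ)/def2-SVP, PBE0-D3(BJ)/def2-TZVP//B3LYP-D3(BJ)/def2-SVP lowers the barrier, counted from the reactant at its lowest located minimum, by 4.3 kcal/mol, both in electronic energy in the gas phase. One name remains, and it comes with two basis sets. With the one, set against B3LYP-D3(BJ)/def2-SVP, ωB97X-D/6-311+G(d,p)//B3LYP-D3(BJ)/def2-SVP lowers the barrier, counted from the reactant at its lowest located minimum, by 3.8 kcal/mol, both in electronic energy in the gas phase. With the other, set against B3LYP-D3(BJ)/def2-SVP, ωB97X-D/def2-TZVP//B3LYP-D3(BJ)/def2-SVP lowers the barrier, counted from the reactant at its lowest located minimum, by 3.2 kcal/mol, both in electronic energy in the gas phase.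

And the barriers themselves? Take them in the same order. In the calculation, the barrier in electronic energy above the reactant at its lowest located minimum in the gas phase, always with the saddle point and the minima on both sides as optimised at B3LYP-D3(BJ)/def2-SVP, comes to 42.3 kcal/mol at B3LYP-D3(BJ)/def2-SVP, 39.1 kcal/mol at B3LYP-D3(BJ)/6-31G(d), 37.5 kcal/mol at M06-2X/6-311+G(d,p), 38.0 kcal/mol at PBE0-D3(BJ)/def2-TZVP, 38.5 kcal/mol at ωB97X-D/6-311+G(d,p) and 39.1 kcal/mol at ωB97X-D/def2-TZVP.

Now turn to the two ends of the step. What separates the two sides at each level? The geometry's own level gives a reaction energy of -19.2 kcal/mol in electronic energy between the separate, relaxed molecules of the two sides at B3LYP-D3(BJ)/def2-SVP in the gas phase. Swapping the basis set gives a reaction energy of -21.2 kcal/mol in electronic energy between the separate, relaxed molecules of the two sides at B3LYP-D3(BJ)/6-31G(d)//B3LYP-D3(BJ)/def2-SVP in the gas phase. The next single point gives a reaction energy of -19.5 kcal/mol in electronic energy between the separate, relaxed molecules of the two sides at M06-2X/6-311+G(d,p)//B3LYP-D3(BJ)/def2-SVP in the gas phase. Then comes a reaction energy of -21.0 kcal/mol in electronic energy between the separate, relaxed molecules of the two sides at PBE0-D3(BJ)/def2-TZVP//B3LYP-D3(BJ)/def2-SVP in the gas phase. The last name brings a reaction energy of -20.7 kcal/mol in electronic energy between the separate, relaxed molecules of the two sides at ωB97X-D/6-311+G(d,p)//B3LYP-D3(BJ)/def2-SVP in the gas phase. With its other basis set, you have a reaction energy of -20.2 kcal/mol in electronic energy between the separate, relaxed molecules of the two sides at ωB97X-D/def2-TZVP//B3LYP-D3(BJ)/def2-SVP in the gas phase.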